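In `CC[C:3](=[O:9])/[CH:5]=[C:8](/C)[O:7][C:6](=O)SC>>CC/[C:3]([O:9][C:6](=O)SC)=[CH:5]/[C:8](C)=[O:7]`, C3 carries an ethyl group and a double bond to O9, C8 carries a methyl group and a single bond to O7, and C5, with its one hydrogen, links the two. O7 is also bonded to C6, a carbonyl carbon whose other substituent is a methylthio group. Read from O9 to O7, the chain runs double bond, single bond, double bond, single bond.

Where does C6 stand on the right-hand side? It stands on O9, with its carbonyl oxygen and its methylthio group still in place, and O7 now has C8 as its one neighbour. No atom enters or leaves, so the two structures are isomers. O9-C6 forms and O7-C6 breaks, which makes one new bond to C6 and one lost bond to C6.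

What becomes of the chain between the two oxygens? C3-C5 rises to a double bond and C5-C8 drops to a single bond. O9-C3 drops to a single bond and C8-O7 rises to a double bond. The ketone group has therefore passed from C3 to C8, while the ethyl group remains on C3 and the methyl group on C8. The two ends of the reaction thus have the same kinds of groups and differ in which alkyl group sits next to the ketone carbonyl.

How high is the pass between these two structures?

Energies are electronic, at B3LYP-D3(BJ)/def2-SVP; the barrier is counted from the minimum at the reactant end of the path; each number in a solvent rests on single points at the gas-phase geometries and is set against the gas phase; 0.5 kcal/mol or less counts as about the same.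

The transfer of C6 from O7 to O9 has a barrier of 18.4 kcal/mol in the gas phase.

With the conductor-like model, acetonitrile lowers the barrier by 0.6 kcal/mol; toluene lowers it by 0.4 kcal/mol: the second counts as about the same as in the gas phase.

With SMD, acetonitrile lowers the barrier by 1.0 kcal/mol; toluene lowers it by 0.6 kcal/mol.

For each solvent the two continuum models, the conductor-like one and SMD, give barriers within 0.5 kcal/mol of each other.

Charges are IAO charges.

The labelled atoms are the ketone carbon C3 and its oxygen O9, the linking carbon C5, the carbon C8 and its oxygen O7, and the carbonyl carbon C6; at them O9-C6 forms, O7-C6 breaks, C3-C5 and C8-O7 each rise to a double bond, and O9-C3 and C5-C8 each drop to a single bond.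

Signs aside, the labelled atoms bear 0.13 e more charge at the transition state than at the reactant end of the path.

Take 100 steps computed alike whose labelled atoms bear over 0.10 e more charge, signs aside, at the transition state: acetonitrile in the conductor-like model lowers the barrier in 62 of them, leaves it about the same in 21 and raises it in 17; this step is among the 62 with the lower barrier; in SMD acetonitrile lowers this step's barrier.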